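`N#Cc1ccc([C@@H:9]2[CH2:3][C@H:2]3[CH:10]=[CH:1][C@@H:11]2[CH:6]=[CH:4]3)cc1>>N#Cc1ccc([CH:9]=[CH2:3])cc1.[cH:2]1[cH:10][cH:1][cH:11][cH:6][cH:4]1`

`O=C(C(F)(F)F)[C@@H:9]1[CH2:3][C@@H:2]2[CH:10]=[CH:1][C@H:11]1[CH:6]=[CH:4]2>>O=C(C(F)(F)F)[CH:9]=[CH2:3].[cH:2]1[cH:10][cH:1][cH:11][cH:6][cH:4]1`

As drawn, from left to right, either reaction is a retro-Diels-Alder loss of an alkene from a bicyclooctadiene to an arene.

The same skeleton stands in the 4-cyanophenyl member and the trifluoroacetyl member: a bicyclooctadiene with C2 and C11 as its bridgehead carbons. C2 and C11 are linked through C10 and C1, through C4 and C6, and through C3 and C9. C10-C1 and C6-C4 are the ring double bonds. C3 is a methylene carbon bonded to C2, and C9 is a carbon with one hydrogen, bonded to C11 and to C3.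

In both reactions as drawn, two bonds break: C2-C3 and C11-C9. No new bond joins atoms that were apart. C9-C3 rises to a double bond, and the carbons C2, C10, C1, C11, C6 and C4 leave as benzene, the arene product of both reactions.

The one group that is changed sits on C9, an atom of the bond C11-C9 that breaks. In the 4-cyanophenyl member, C9 carries a benzene ring with a cyano group at the position opposite C9. In the trifluoroacetyl member, C9 carries a carbonyl carbon that also bears a trifluoromethyl group. The group stays on C9 in the alkene product, where C3 is the methylene end.

Gaps of 1.0 kcal/mol or less are left uncalled; the energies at both levels rest on the geometries optimised at B3LYP-D3(BJ)/def2-SVP; electronic energy and the gas phase apply to every barrier here; a barrier means, for both members, the height above the reactant at its lowest located minimum.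

The 4-cyanophenyl member's barrier stands at 22.6 kcal/mol and the trifluoroacetyl member's at 18.2 kcal/mol at B3LYP-D3(BJ)/def2-SVP; between the two lies a gap of 4.4 kcal/mol, the trifluoroacetyl member being the lower.

For the 4-cyanophenyl member the barrier at B3LYP-D3(BJ)/def2-TZVP is 20.4 kcal/mol, for the trifluoroacetyl member it is 15.4 kcal/mol; the trifluoroacetyl member's is the lower by 5.0 kcal/mol.

The change from B3LYP-D3(BJ)/def2-SVP to B3LYP-D3(BJ)/def2-TZVP moves the 4-cyanophenyl member's barrier by -2.2 kcal/mol and the trifluoroacetyl member's by -2.8 kcal/mol; the gap, the trifluoroacetyl member's barrier less the 4-cyanophenyl member's, goes from -4.4 kcal/mol to -5.0 kcal/mol: a move of 0.6 kcal/mol.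

Over 130 counted pairs, made of 110 reactions of this class, a gap moves by 0.2 kcal/mol in the median where a barrier moves by 2.5 kcal/mol (sizes alone), and by 0.3 kcal/mol or less in eight pairs of ten; taken over the 61 pairs whose gap is called at B3LYP-D3(BJ)/def2-SVP: the same order at B3LYP-D3(BJ)/def2-TZVP in 60, the other order in none, too close to call in 1; the class's count takes in this pair too.

Turning to a further pair of the class, take the gap at B3LYP-D3(BJ)/def2-SVP as the estimate of the gap at B3LYP-D3(BJ)/def2-TZVP, usually to within 0.3 kcal/mol; the barriers themselves move at least twice as far: 2.5 kcal/mol in the median against 0.2 kcal/mol; what is counted is what the change of level does to a pair's gap, not the error of either level.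

With 0.6 kcal/mol, the move of this pair's gap lies beyond the allowance of 0.3 kcal/mol; the order of the two holds, with the trifluoroacetyl member the lower at B3LYP-D3(BJ)/def2-SVP as at B3LYP-D3(BJ)/def2-TZVP.

How often such an estimate holds was counted on some computed cases of the class; for further cases it may hold less often.

The barriers are better taken from ωB97M-V/def2-TZVP, which on the same geometries gives 31.3 kcal/mol for the 4-cyanophenyl member and 26.8 kcal/mol for the trifluoroacetyl member.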